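I look at two molecules and a six-membered ring to be made. The forecaster thought at once of a cycloaddition in which a four-carbon unit adds across a double bond. I keep that thought as its thought and set the structures down before anything else.

Partner A is `[CH2:3]=[CH:4][C:9](=[CH2:8])C#N`, which bears C3, C4, C8 and C9, and partner B is `CC(=O)/[CH:7]=[CH:6]/Cl`, which bears C6 and C7. The whole change, with labels, is `N#C[C:9]([CH:4]=[CH2:3])=[CH2:8].CC(=O)/[CH:7]=[CH:6]/Cl>>CC(=O)[C@@H:7]1[CH2:3][CH:4]=[C:9](C#N)[CH2:8][C@H:6]1Cl`. I read off the drawing what must happen. C3-C7 forms. C8-C6 forms. C4-C9 rises to a double bond. C3-C4 drops to a single bond, and C9-C8 drops to a single bond too. C7-C6 drops to a single bond. The cyano group stands on C9. The acetyl group stands on C7 and the chlorine on C6.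

Now the reasoning of the forecaster, step by step. The forecaster reasoned that the cyano group pulls electron density out of the four-carbon unit. It reasoned that the acetyl group and the chlorine do the same to the alkene. To the forecaster neither molecule was a good donor, so the frontier-orbital gap should be wide. The barrier was therefore expected to sit above that of an ordinary pairing of this kind. The forecaster thought that the activated alkene would still help against a plain one.

Then the two new bonds. The forecaster argued that the acetyl group polarises the alkene, so that the carbon beta to the carbonyl should be the more electrophilic end. It reasoned that the methylene end next to the cyano-bearing carbon should be the more reactive end of the other molecule. The contact between these two ends was expected to be the shorter one. The other contact was expected to be the longer, since in the forecaster's view it must also make room for the acetyl group.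

Then the position of the saddle point. The forecaster reasoned that two sigma bonds are bought for two pi bonds, so the reaction should release much energy. It concluded that the transition state should come early, with both contacts expected to be longer than a full bond.

That is the forecast. I turn to the calculation and start with geometry. The reacting atoms form a ring of six atoms at the saddle point, in the exo shape with the acetyl group's carbonyl s-cis to the reacting C7-C6 double bond. I take the contact at the acetyl-bearing carbon and find C3-C7 at 2.47 Å at the transition state. The forecast of 2.38 Å for C3-C7 is 0.09 Å shorter than the calculated value and counts as a hit. Next I go to the contact at the chlorine-bearing carbon, where the optimised structure has C8-C6 at 2.09 Å. For this length, the forecast of 2.12 Å for C8-C6 is 0.03 Å longer than the calculated value and counts as a hit.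

I want to know what the vibration does. The saddle point carries a single imaginary frequency of 467i cm-1. Within that motion, of the stretching of the two forming bonds in the imaginary mode, C8-C6 makes up 70%.

How far have the bonds come? I need a definition for that: by bond order is meant the Wiberg bond order in the IAO basis, by charge the IAO charge, at B3LYP-D3(BJ)/def2-SVP. With it in hand, C3-C7 stands at 26% of its change in bond order at the transition state, and C8-C6 stands at 42% of its change in bond order. I also note that the two forming bonds have made 34% of their change in bond order on average. On the place of the saddle point along the path: the blind forecast that the transition state would be early holds: the transition state is early.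

The energies remain. I fix the convention: what follows is electronic energy at ωB97M-V/def2-TZVP on geometries from B3LYP-D3(BJ)/def2-SVP in the gas phase wherever nothing else is named, with each barrier counted from the separated molecules. What does bending each molecule cost? Here the electronic distortion energy of partner A at B3LYP-D3(BJ)/def2-SVP in the gas phase, 17.8 kcal/mol, is larger than that of partner B, 11.8 kcal/mol. Against these costs stands an electronic interaction energy of -19.4 kcal/mol between the two distorted partners at the transition state at B3LYP-D3(BJ)/def2-SVP in the gas phase. On the geometry's own level the climb comes out as a barrier of 10.1 kcal/mol in electronic energy above the separated molecules at B3LYP-D3(BJ)/def2-SVP in the gas phase. I check the far side of the path and find a reaction energy in electronic energy between the separate, relaxed molecules of the two sides at ωB97M-V/def2-TZVP//B3LYP-D3(BJ)/def2-SVP in the gas phase that comes to -49.2 kcal/mol. The number I came for is a barrier of 17.5 kcal/mol in electronic energy above the separated molecules at ωB97M-V/def2-TZVP//B3LYP-D3(BJ)/def2-SVP in the gas phase. As to the height, the blind forecast of 21.0 kcal/mol for the barrier in electronic energy above the separated molecules at ωB97M-V/def2-TZVP//B3LYP-D3(BJ)/def2-SVP in the gas phase lies 3.5 kcal/mol over the calculated value.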